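What can be trusted before any number appears? Only the drawing: `c1(-c2ccccc2C(OC[C@]23C(=C)[C@H](CCC2)CN(C3)CC)=O)[c:8]c(N(C[CH:2]=[CH2:3])C(=O)C)ccn1>>O=C(C)N1C[CH:2][CH2:3][c:8]2c1ccnc2-c1c(cccc1)C(=O)OC[C@]12CN(C[C@H](C1=C)CCC2)CC`. On the left, C8 is the radical carbon of a pyridine ring. One ring neighbour of C8 carries a benzene ring with an ester group, and the other carries a nitrogen that bears an acetyl group and an allyl group. That allyl group holds the double bond C3-C2: C3 is its methylene end, and C2 is joined to the carbon on nitrogen.

The step is an attack of an aryl radical on an allyl group that makes a six-membered ring. The drawing demands one new bond, C3-C8, and C3-C2 falls to a single bond. On the right, the unpaired electron is drawn on C2.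

Two things have to be known about the transition state. How far apart are C3 and C8 there? And how long is the old double bond? In the calculation, the transition state has C3-C8 of length 2.32 Å in the transition state, alongside a C3-C2 distance of 1.34 Å at the saddle. A length means little without a reference, so what are the values on either side? The double bond of the reactant comes with C3-C2 at 1.32 Å in the path's first minimum. The closed ring has a C3-C8 length of 1.51 Å in the path's last minimum, beside C3-C2 at 1.49 Å at the end of the path.

Geometry says nothing about cost, so what does the step demand in energy? The energies and structures rest on OrbMol v2 (a neural network potential). As for the energies, the measure is gas-phase free energy (low modes treated after Grimme, 1 atm and 298 K), from the path's first minimum. The computed step faces a barrier of 4.7 kcal/mol. Where does it finish? The calculation assigns it a reaction energy of -37.6 kcal/mol, between the two end minima. The path was followed from a single initial conformer. The potential imitates ωB97M-V/def2-TZVPD.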